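`CC(C)(C)[C:7](/[CH:2]=[C:5](/C)[O:1][SiH3:3])=[O:6]`

For my notes: O6-Si3 has to be made and O1-Si3 has to be broken, in the reaction `CC(C)(C)[C:7](/[CH:2]=[C:5](/C)[O:1][SiH3:3])=[O:6]>>CC(C)(C)/[C:7](=[CH:2]/[C:5](C)=[O:1])[O:6][SiH3:3]`. As drawn, from left to right, this step is a 1,5-shift of a silyl group between the two oxygens of a silyl enol ether of a 1,3-dicarbonyl compound.

Start with the reactant. It is one open-chain molecule with no formal charge on any atom. C7 carries a tert-butyl group and is double-bonded to O6, so that end is a ketone. C7 is also bonded to C2, a carbon with one hydrogen on it. C2 is double-bonded to C5, and C5 carries a methyl group and O1. O1 is bonded on to Si3, which has three hydrogens as its other substituents. As drawn, O1 and C7 stand on one side of the C2-C5 double bond, with the methyl group of C5 opposite C7. Read along the chain, the atoms in line are O1, C5, C2, C7 and O6, and O6 has C7 as its one neighbour in the reactant.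

Now the changes, six bonds in all. O6-Si3 forms and O1-Si3 breaks, so Si3 changes from one oxygen to the other. Four bonds along the chain change order: C7-C2 rises to a double bond, C5-O1 rises to a double bond, O6-C7 drops to a single bond and C2-C5 drops to a single bond. The hydrogens on Si3 and C2 stay where they are, and reactant and product are isomers.

The product is new at both ends of the chain: C5 is now a ketone carbon, with O1 as its carbonyl oxygen, and O6 now bears the silyl group and stands on C7, which has a new double bond to C2. As drawn, O6 and C5 stand on one side of that double bond. C5 keeps its methyl group and C7 its tert-butyl group.

Both barriers count from the reactant at its lowest located minimum, at B3LYP-D3(BJ)/def2-SVP, with geometries and harmonic frequencies of that level, as an ideal gas at 298.15 K and 1 atm; in this class one molecule passes through the saddle point. The Gibbs free energy of activation is the electronic barrier plus the changes in zero-point energy and thermal enthalpy, plus the entropy term, which is minus the temperature times the change in entropy. In electronic energy 5.3 kcal/mol, in free energy 5.2 kcal/mol: this reaction's correction comes to -0.1 kcal/mol. 106 reactions counted for the class: a median correction of +1.2 kcal/mol, four in five between +0.4 kcal/mol and +2.2 kcal/mol; here it lies under that range. Among these reactions a correction of +1.2 kcal/mol brought the electronic barrier to the one in free energy, within a margin of 1.0 kcal/mol, in at least four cases in five. For this reaction the sum is 6.5 kcal/mol, the computed barrier 5.2 kcal/mol: a gap of 1.3 kcal/mol, outside the margin.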